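`[c:6]1([CH3:1])ccc[cH:4][c:3]1-[c:5]1[cH:7]c(OC)c(/C=C/C(=O)c2ccc(cc2)F)c[c:2]1OC`

Two benzene rings joined by the single bond C3-C5 form the core of compound P, `[c:6]1([CH3:1])ccc[cH:4][c:3]1-[c:5]1[cH:7]c(OC)c(/C=C/C(=O)c2ccc(cc2)F)c[c:2]1OC`. The ring holding C5 also carries a chain with a ketone and a double bond, and that chain ends in a third benzene ring with a fluorine on it. I am working from one set of calculations for this compound and two others. Behind energies and coordinates stands OrbMol v2, which is a neural network potential. Next to the axis of compound P, C2 bears a methoxy group, C7 bears a hydrogen, C6 bears a methyl group and C4 bears a hydrogen.

Compound Q, `c1(ccc(Cn2c(c(c3[cH:16][c:14]([c:11](F)cc32)-[c:15]2[cH:13]ccc[c:10]2[O:12]C)C)CC(C)(C)C(=O)O)cc1)Cl`, pairs an indole with a benzene ring: C14 sits on the benzene half of the indole, and C15 of the other ring is bonded to it. The indole nitrogen carries a benzyl group with a chlorine, and the carbon beside that nitrogen carries a chain ending in a carboxylic acid. Of the four atoms beside the axis of compound Q, C11 bears a fluorine, C16 bears a hydrogen, C10 bears a methoxy group and C13 bears a hydrogen.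

Compound R, `O(C)[c:21]1nnc([cH:20][c:23]1-[c:19]1[c:17]2nnc(c(c2cc[c:24]1[F:22])N)C(NC1CC1)=O)OC`, joins a cinnoline, two fused rings with a pair of adjacent nitrogens, to a pyridazine, a single ring with its own pair of adjacent nitrogens, through C19-C23. The cinnoline also carries an amino group and an amide leading to a cyclopropane ring. Around C19-C23 of compound R, C24 bears a fluorine, C17 belongs to a fused ring, C21 bears a methoxy group and C20 bears a hydrogen.

Each shows a turn around the bond linking two aromatic rings, by way of the flat form. To read that turn, watch which atoms come face to face as the rings pass. In the flat form of compound P C6 lines up with C7, and C4 with C2. The twist about C3-C5 of compound P moves from about 70° through 0° in the transition structure to about 70°. At the saddle point, where C6 of compound P meets C7, H1···H7 is down to 1.89 Å. At the saddle point C10 of compound Q faces C16 and C13 faces C11. The angle between the two ring planes of compound Q reads 0° at the transition state, against about 55° at the start and about 55° at the end. Where C10 of compound Q passes C16, O12···H16 closes to 1.95 Å in the transition structure. In the flat form of compound R C24 lines up with C20, and C17 with C21. The twist of one ring against the other of compound R moves from about 65° through 12° at the saddle point to about 70°. Where C24 of compound R passes C20, the nearest approach is F22···H20 at 1.96 Å.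

With those three passages in view, how do the barriers rank? Before the figures, a word on where they come from. The potential aims to copy ωB97M-V/def2-TZVPD. Now the yardstick for what follows. The measure is gas-phase electronic energy, from the starting minimum. The profile of the first compound gives a barrier of 13.4 kcal/mol for compound P. Each barrier comes from one starting conformer only. The end of compound P lies at 0.0 kcal/mol against the start, which counts as level. The second profile gives a climb of 8.0 kcal/mol to the saddle point for compound Q. The end of compound Q lies at 0.0 kcal/mol against the start, which counts as level. The third profile gives a barrier of 25.8 kcal/mol for compound R. End minus start of compound R is 0.1 kcal/mol, too little to call one the lower. One saddle point was found per molecule, and others may exist. Set together, the three line up in one order. Ranked by rising barrier: compound Q, compound P, compound R. Keep the drawings in front of you when you read that order. These molecules differ in more than the groups beside the axis.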